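`C[Si-:4](C)[S@H+:8]C1(c2ccccc2Cl)CC1`

Two methyl groups sit on the silicon atom Si4, and a hydrogen and a cyclopropane carbon sit on the sulfur atom S8, in the reaction `C[Si-:4](C)[S@H+:8]C1(c2ccccc2Cl)CC1>>C[SiH:4](C)[S:8]C1(c2ccccc2Cl)CC1`. As drawn, from left to right, this step is a shift of a hydrogen from sulfur to silicon in the Lewis adduct of a silylene with a single thiol molecule, the second half of the insertion into the S-H bond, computed in the gas phase. In the reactant, Si4 carries a formal negative charge and S8 a formal positive charge; the Si4-S8 bond joins the two charged atoms. The carbon on S8 belongs to a three-membered ring, whose two remaining members are methylene carbons, and it also bears a phenyl ring with a chlorine on the ortho position. H8 passes from S8 to Si4: the S8-H8 bond breaks and the Si4-H8 bond forms. In the product, Si4 has four bonds, to two methyl carbons, the former H8 and S8, and S8 has two bonds, to Si4 and to the ring carbon. Both atoms are formally neutral in the product. One level serves throughout, B3LYP-D3(BJ)/def2-SVP, and the energies are electronic; every barrier is taken from the reactant at its lowest located minimum; nothing was optimised in a solvent model: the gas-phase geometries are kept, and the energy in such a model is computed on them as they are. This step's barrier is 12.1 kcal/mol in the gas phase and 14.3 kcal/mol in a conductor-like polarizable continuum model of acetonitrile; the shift with the change of medium is +2.2 kcal/mol. Taking the 141 counted steps of the class together, the same change of medium shifts the barrier by +3.7 kcal/mol in the median, and by +2.8 kcal/mol to +4.6 kcal/mol in eight of ten; this step is one of the counted; it lies below that span. As for a further step of this class, the barrier in the conductor-like model of acetonitrile is estimated as the one in the gas phase plus 3.7 kcal/mol, the margin being 0.9 kcal/mol (so far does the span reach from its median); the margin is as wide as the shift scatters in the class and says nothing of a model's accuracy. Carried out on this step, the rule gives 12.1 kcal/mol plus 3.7 kcal/mol, that is 15.8 kcal/mol; the barrier computed in the conductor-like model of acetonitrile is 14.3 kcal/mol, and that leaves 1.5 kcal/mol, outside the margin; without the 3.7 kcal/mol of the rule the gap is 2.2 kcal/mol.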